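Which groups sit on the atoms that react in `O=[C:6]=[CH:7]Br.Fc1ccc([CH:8]=[O:1])cc1>>O=[C:6]1[C@H:7](Br)[C@@H:8](c2ccc(F)cc2)[O:1]1`? In the ketene `O=[C:6]=[CH:7]Br` the central carbon C6 carries a terminal oxygen by a double bond and is joined to C7 by another double bond. C7 bears the bromine and one hydrogen. In the aldehyde `[O:1]=[CH:8]c1ccc(F)cc1` the carbonyl carbon C8 bears one hydrogen and a phenyl ring with fluorine para to C8, and O1 is its carbonyl oxygen. So bromine stands directly on a reacting carbon, and fluorine stands on the ring, away from the reacting atoms.

What do these two molecules become? The product `O=[C:6]1[O:1][C@H:8](c2ccc(F)cc2)[C@H:7]1Br` is drawn with a four-membered ring, a beta-lactone. Read round that ring, C6 is bonded to C7, C7 to C8, C8 to O1, and O1 back to C6. C6 keeps its terminal oxygen as a carbonyl group outside the ring. The bromine stays on C7 and the fluorinated phenyl ring stays on C8. Each of these two carbons keeps its hydrogen and is a stereocentre, drawn with a defined configuration.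

Which bonds must change on the way? Two new bonds form, C7-C8 and C6-O1. The first joins the carbon bearing bromine to the carbon bearing the aryl group, and the other joins the central ketene carbon to the aldehyde oxygen. C7-C6 drops to a single bond, and C8-O1 drops to a single bond. Every atom of the two reactants stays in the product, and none of the three structures bears a formal charge.

How high is the barrier of this step? Each number in a solvent rests on single points at the gas-phase geometries, in electronic energy at B3LYP-D3(BJ)/def2-SVP, and is set against the gas phase; the barrier is counted from the complex of the two partners; up to 0.5 kcal/mol counts as about the same. In the calculation the step has a barrier of 18.0 kcal/mol in the gas phase. In acetonitrile the conductor-like model lowers the barrier by 4.9 kcal/mol and SMD lowers it by 5.5 kcal/mol. In toluene the conductor-like model lowers the barrier by 2.4 kcal/mol and SMD lowers it by 2.6 kcal/mol. Acetonitrile leaves the barrier 2.5 kcal/mol below where toluene leaves it, both in the conductor-like model.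

How does the charge on the reacting atoms change along the path? By charge is meant the IAO charge. The labelled atoms are the ketene carbons C6 and C7, the aldehyde carbon C8 and the aldehyde oxygen O1, and at them C7-C8 and C6-O1 form, and C7-C6 and C8-O1 each drop to a single bond. At the transition state the labelled atoms bear 0.17 e less charge, signs aside, than at the reactant end of the path. Take 100 steps computed alike whose labelled atoms bear over 0.10 e less charge, signs aside, at the transition state: acetonitrile in the conductor-like model lowers the barrier in 31 of them, leaves it about the same in 35 and raises it in 34; this step is among the 31 with the lower barrier; in SMD acetonitrile lowers this step's barrier.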